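As drawn, `CCC(=O)[N-:7][N+:2](C)=[CH2:9].Br[C:4]#[CH:3]>>CCC(=O)[N:7]1[N:2](C)[CH2:9][CH:3]=[C:4]1Br` puts a propanoyl group on N7, and N7 bears a formal negative charge. Its neighbour N2 bears a methyl group and a formal positive charge. N2 is also joined by a double bond to C9, a methylene end with two hydrogens on it. The atoms N7, N2 and C9 thus make an open chain of three atoms, with N2 in the middle. The other molecule has two carbons: a triple bond joins C3, which bears one hydrogen, to C4, which bears the bromine.

Which end of the chain meets which carbon? The drawn product settles that. C9 is bonded to C3 and N7 is bonded to C4, so two bonds form: C9-C3 and N7-C4. The methylene end therefore meets the carbon with the hydrogen, and the acylated nitrogen meets the carbon with the bromine.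

What ring comes out? Following the bonds round the product gives N7, N2, C9, C3, C4 and back to N7, a ring of five atoms. Two of the ring atoms are nitrogens standing side by side, and three are carbons. The propanoyl group stays on N7 and the methyl group stays on N2, both outside the ring. The bromine stays on C4, so in the product it stands on a ring carbon beside N7.

What becomes of the bonds already there? C9-N2 drops to a single bond, and C3-C4 drops to a double bond. Nothing leaves: no bond breaks as drawn, and every atom of both molecules is found in the product. The formal charges on N7 and N2 are gone from the drawing of the product, where both nitrogens are neutral.

How high is the pass between the two molecules and this ring?

Each number in a solvent rests on single points at the gas-phase geometries, in electronic energy at B3LYP-D3(BJ)/def2-SVP, and is set against the gas phase; the barrier is counted from the complex of the two partners; up to 0.5 kcal/mol counts as about the same. For this step the calculation finds a barrier of 12.6 kcal/mol in the gas phase.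

For acetonitrile, the conductor-like model raises the barrier by 0.3 kcal/mol; SMD lowers it by 0.6 kcal/mol: the first counts as about the same as in the gas phase. For toluene, the conductor-like model raises the barrier by 0.2 kcal/mol; SMD lowers it by 0.6 kcal/mol: the first counts as about the same as in the gas phase. Acetonitrile and toluene leave the barrier about where the other does, 0.1 kcal/mol apart, both in the conductor-like model.

Charges are IAO charges. The labelled atoms are N7, N2 and C9 of the open chain and C3 and C4 of the triple bond: C9-C3 and N7-C4 form at them, C9-N2 drops to a single bond, and C3-C4 drops to a double bond. Signs aside, the labelled atoms bear 0.11 e less charge at the transition state than at the reactant end of the path. In every 100 steps computed alike whose labelled atoms bear over 0.10 e less charge, signs aside, at the transition state, acetonitrile in the conductor-like model lowers the barrier in 31, raises it in 33 and leaves it about the same in 36: this step belongs to the 36 with about the same barrier; in SMD acetonitrile lowers this step's barrier.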